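The reaction as drawn, `COC(=O)[C@:8]12CC(C)(C)[C@H:5]([CH:6]=[CH:7]1)[O:2][C:4]2=O>>COC(=O)[C:8]1=[CH:7][CH:6]=[CH:5]C(C)(C)C1.O=[C:4]=[O:2]`, has a methyl ester group on C8 and a single hydrogen on C5. As drawn, from left to right, this step is a retro-Diels-Alder loss of carbon dioxide from the bicyclic adduct of a 2-pyrone and an alkene.

The reactant `COC(=O)[C@:8]12[CH:7]=[CH:6][C@H:5]([O:2][C:4]1=O)C(C)(C)C2` has C8 and C5 as its bridgeheads, and three bridges of two atoms each run between them. The alkene bridge consists of C7 and C6, each bearing one hydrogen. The lactone bridge consists of C4, which bears a carbonyl oxygen and is bonded to C8, and O2, which is bonded to C5. The third bridge is all carbon: a methylene group on C8 and, on C5, a carbon bearing two methyl groups. Any two bridges, with the two bridgeheads, make a six-membered ring. C8 has four carbon neighbours: C7, C4, the ester carbon and the methylene carbon.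

Two molecules stand on the product side. The carbocycle `COC(=O)[C:8]1=[CH:7][CH:6]=[CH:5]C(C)(C)C1` is a six-membered ring made of C8, C7, C6, C5 and the two carbons of the third bridge, with the ester group on C8. Carbon dioxide, `O=[C:4]=[O:2]`, consists of C4, O2 and the former carbonyl oxygen. Two single bonds are gone: C8-C4 breaks and C5-O2 breaks. No bond forms between atoms that were apart in the reactant. The new bonds are second bonds between atoms already joined: C8-C7 rises to a double bond, C6-C5 rises to a double bond, and O2-C4 rises to a double bond. C7-C6 drops to a single bond.

Electronic energies in the gas phase are used throughout; one set of geometries, optimised at B3LYP-D3(BJ)/def2-SVP, serves both levels; a reaction energy is the difference between the separate, relaxed molecules of the two sides. This step's reaction energy reads -8.7 kcal/mol at M06-2X/def2-TZVP and -6.4 kcal/mol at ωB97M-V/def2-TZVP; that is a shift of +2.3 kcal/mol. Among the 384 steps counted for this class, the median shift is +1.8 kcal/mol, with eight of ten between +1.4 kcal/mol and +2.4 kcal/mol; this step, one of those counted, lies inside that span. On a further step of the class, add 1.8 kcal/mol to the value at M06-2X/def2-TZVP, and the result estimates its reaction energy at ωB97M-V/def2-TZVP, give or take 0.6 kcal/mol (how far the span above reaches from its median); the margin tells how well the one level can stand in for the other in this class, not how accurate either is. Worked on this step, -8.7 kcal/mol plus 1.8 kcal/mol makes -6.9 kcal/mol; the calculation at ωB97M-V/def2-TZVP has -6.4 kcal/mol, a gap of 0.5 kcal/mol, inside the margin.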